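`COC[n:1]1[n:8][n:5][c:3](C(F)(F)F)[n:9]1`

Start with what sits on the ring. A methoxymethyl group stands on N1: its methylene carbon is bonded to N1, and its oxygen carries a methyl group. A trifluoromethyl group stands on C3, with its three fluorines on one carbon. The reaction as drawn is `COC[n:1]1[n:8][n:5][c:3](C(F)(F)F)[n:9]1>>COC[N-:1][N+:9]#[C:3]C(F)(F)F.[N:8]#[N:5]`. As drawn, from left to right, this step is a loss of dinitrogen from a 2,5-disubstituted tetrazole to a nitrile imine.

What does the ring of the reactant look like? It is a five-membered ring of four nitrogens and one carbon. Walk round it with me: N1 is bonded to N8, N8 to N5, N5 to C3, C3 to N9, and N9 back to N1. You can see that N1 lies between N8 and N9, and that C3 lies between N5 and N9. N5, N8 and N9 carry no substituent at all.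

Which bonds have to break? Two of them: C3-N5 and N1-N8. These two bonds flank the neighbouring pair N8 and N5, and that pair leaves as a unit. In the departing dinitrogen, N8-N5 is a triple bond.

And what do you have left? The ring is gone, and an open chain of N1, N9 and C3 remains. C3-N9 is a triple bond in this chain, and N1 stays bonded to N9. N1 bears a formal negative charge and the methoxymethyl group, N9 bears a formal positive charge, and C3 bears the trifluoromethyl group. Does either substituent change? No: every bond that changes lies among the five ring atoms.

Electronic energies in the gas phase, barriers from the minimum at the reactant end of the path; both levels on geometries from B3LYP-D3(BJ)/def2-SVP. +0.4 kcal/mol: by so much this step's barrier moves from M06-2X/def2-TZVP, 50.5 kcal/mol, to ωB97M-V/def2-TZVP, 50.9 kcal/mol. Of its class 40 steps are computed alike: for them that move has a median of +1.3 kcal/mol, and eight of ten lie between +0.4 kcal/mol and +1.5 kcal/mol: this step lies at the lower edge of that span. The barrier at M06-2X/def2-TZVP with the class's median added came within 0.9 kcal/mol of the barrier at ωB97M-V/def2-TZVP in eight of ten or more of these steps: allow for as much on a next step of the class. For this step too the sum came within the allowance: 51.8 kcal/mol, 0.9 kcal/mol from its barrier at ωB97M-V/def2-TZVP.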